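I start with the ring in `O=[C:2]1[CH2:4][C@H:8](c2ccc(C(F)(F)F)cc2)[O:6]1`. It has four members: C2, C4, C8 and O6. C2 carries an oxygen outside the ring, drawn with a double bond. C4 is a methylene group. C8 carries one hydrogen and an aryl ring, and that aryl ring has a trifluoromethyl group at the position opposite C8. O6 joins C8 to C2.

Now the products, `O=[C:2]=[O:6]` and `[CH2:4]=[CH:8]c1ccc(C(F)(F)F)cc1`. C2 and O6 leave as one molecule. C4 and C8 stay with the aryl ring. So C4-C2 breaks and C8-O6 breaks. C4-C8 rises to a double bond. O6-C2 rises to a double bond. Two bonds break, and the four-membered ring is gone.

How high is the saddle point of this step? And which number do I mean when I say that? I fix a convention: barriers are counted from the reactant at its lowest located minimum; unless something else is named they are given in electronic energy, in the gas phase, at ωB97M-V/def2-TZVP//B3LYP-D3(BJ)/def2-SVP. With that fixed, I write down a 40.7 kcal/mol barrier in electronic energy above the reactant at its lowest located minimum at ωB97M-V/def2-TZVP//B3LYP-D3(BJ)/def2-SVP in the gas phase.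

Next I change the kind of energy, one kind at a time. Zero-point energy is the vibrational energy that a molecule keeps even in its lowest vibrational state. With it included, the same saddle point has a 38.2 kcal/mol barrier in electronic energy with zero-point energy above the reactant at its lowest located minimum at ωB97M-V/def2-TZVP//B3LYP-D3(BJ)/def2-SVP in the gas phase. The thermal terms come next, and I get a 38.6 kcal/mol barrier in enthalpy above the reactant at its lowest located minimum at ωB97M-V/def2-TZVP//B3LYP-D3(BJ)/def2-SVP in the gas phase. Then the free energy, where I find a 37.4 kcal/mol barrier in free energy (harmonic, 1 atm) above the reactant at its lowest located minimum at ωB97M-V/def2-TZVP//B3LYP-D3(BJ)/def2-SVP in the gas phase. As for the size of that step, going from electronic energy to free energy (harmonic, 1 atm) at B3LYP-D3(BJ)/def2-SVP in the gas phase lowers the barrier, counted from the reactant at its lowest located minimum, by 3.3 kcal/mol. What does the treatment of the low modes do? With them handled separately, the computed value is a 37.7 kcal/mol barrier in free energy (low modes after Grimme, 1 atm) above the reactant at its lowest located minimum at ωB97M-V/def2-TZVP//B3LYP-D3(BJ)/def2-SVP in the gas phase. What about the standard state? There is one reactant molecule and one saddle point. I note a 37.7 kcal/mol barrier in free energy (low modes after Grimme, 1 M) above the reactant at its lowest located minimum at ωB97M-V/def2-TZVP//B3LYP-D3(BJ)/def2-SVP in the gas phase.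

Now I keep the geometries and change the level. Side by side, on the geometries optimised at B3LYP-D3(BJ)/def2-SVP, the saddle point's and those of the minima on both sides, the barrier in electronic energy above the reactant at its lowest located minimum in the gas phase comes to 33.7 kcal/mol at B3LYP-D3(BJ)/def2-SVP, 41.2 kcal/mol at M06-2X/6-311+G(d,p), 39.5 kcal/mol at PBE0-D3(BJ)/def2-SVP and 40.7 kcal/mol at ωB97M-V/def2-TZVP. I take the shifts against the geometry's own level one by one. Set against B3LYP-D3(BJ)/def2-SVP, PBE0-D3(BJ)/def2-SVP//B3LYP-D3(BJ)/def2-SVP raises the barrier, counted from the reactant at its lowest located minimum, by 5.8 kcal/mol, both in electronic energy in the gas phase. Set against B3LYP-D3(BJ)/def2-SVP, M06-2X/6-311+G(d,p)//B3LYP-D3(BJ)/def2-SVP raises the barrier, counted from the reactant at its lowest located minimum, by 7.5 kcal/mol, both in electronic energy in the gas phase.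

The medium is what remains. I begin with toluene. Going from the gas phase to a conductor-like polarizable continuum model of toluene at B3LYP-D3(BJ)/def2-SVP, in electronic energy, lowers the barrier, counted from the reactant at its lowest located minimum, by 2.6 kcal/mol. With the other model of the same solvent, going from the gas phase to the SMD (solvation model based on density) continuum model of toluene at B3LYP-D3(BJ)/def2-SVP, in electronic energy, lowers the barrier, counted from the reactant at its lowest located minimum, by 2.1 kcal/mol. Then acetonitrile. Going from the gas phase to a conductor-like polarizable continuum model of acetonitrile at B3LYP-D3(BJ)/def2-SVP, in electronic energy, lowers the barrier, counted from the reactant at its lowest located minimum, by 5.1 kcal/mol. And with the density-based model, going from the gas phase to the SMD (solvation model based on density) continuum model of acetonitrile at B3LYP-D3(BJ)/def2-SVP, in electronic energy, lowers the barrier, counted from the reactant at its lowest located minimum, by 4.5 kcal/mol.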